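For the step `C[C:8](/[CH:7]=[C:9](/C(F)F)[CH:5]=[CH2:4])=[C:1]=O>>C[C:8]1=[CH:7][C:9](C(F)F)=[CH:5][CH2:4][C:1]1=O`, which bonds change, and what does its barrier say for a next step of its class?

As drawn, from left to right, this step is a six-electron ring closure of a dienylketene to a cyclohexa-2,4-dienone.

One bond has to be made, C1-C4, and none is broken; the remaining changes lie in the double bonds of the chain. C1-C8, C7-C9 and C5-C4 each drop to a single bond, and C8-C7 and C9-C5 each rise to a double bond. The reactant is an open chain with a ketene at one end: C1 carries the oxygen and is double-bonded to C8, and C8 bears a methyl group and is joined to C7, a carbon with one hydrogen. C7 is double-bonded to C9, which bears a difluoromethyl group and is joined to C5, and C5 is double-bonded to the methylene end C4. The two atoms that meet are the chain's ends, the ketene carbon C1, with no hydrogen, and C4, with two. The product has a new six-membered ring, in which C1 is a ketone carbon and C4 a methylene carbon between C1 and C5.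

Geometries from B3LYP-D3(BJ)/def2-SVP; on them electronic energies in the gas phase, barriers from the reactant at its lowest located minimum. At M06-2X/def2-TZVP this step's barrier is 12.7 kcal/mol, at ωB97M-V/def2-TZVP 12.0 kcal/mol: a move by -0.7 kcal/mol. Over 115 steps of the class, computed alike, that change has a median of -0.7 kcal/mol; its middle eight tenths run from -1.1 kcal/mol to -0.4 kcal/mol: this step lies inside that span. With the median of the class added, the barrier at M06-2X/def2-TZVP met the one at ωB97M-V/def2-TZVP within 0.4 kcal/mol in eight of ten or more of the counted steps; the same sum and allowance serve for a next step computed alike. Left as it stands, this step's 12.7 kcal/mol at M06-2X/def2-TZVP lies 0.7 kcal/mol from its barrier at ωB97M-V/def2-TZVP; the class's median added gives a sum of 12.0 kcal/mol, 0.0 kcal/mol away: within the allowance. This step belongs to the 115 steps counted.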